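`c1ccc(C[C@H:8]2[CH:1]=[CH:5][CH2:9]2)cc1>>c1ccc(C/[CH:8]=[CH:1]/[CH:5]=[CH2:9])cc1`

`CC(C)(C)O[C@H:8]1[CH:1]=[CH:5][CH2:9]1>>CC(C)(C)O/[CH:8]=[CH:1]/[CH:5]=[CH2:9]`

Read from left to right, both reactions drawn here are of one class: each is an electrocyclic ring opening of a cyclobutene.

What stays the same in both reactions is the core: a cyclobutene, a four-membered all-carbon ring with one double bond and one substituent. Going round the ring, C8 is joined to C1, C1 to C5 by the double bond, C5 to C9, and C9 back to C8. C9 is a plain methylene carbon; C8 carries a hydrogen and the substituent. In both members the one drawn bond that breaks is the ring bond C8-C9, and the ring opens. Then C8-C1 rises to a double bond, C5-C9 rises to a double bond, and C1-C5 drops to a single bond.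

The one group that changes is the substituent on C8. In the benzyl member it is a benzyl group, attached through its methylene carbon, which bears a phenyl ring. In the tert-butoxy member it is a tert-butoxy group, attached through its oxygen. Either way the group stands directly on C8, an atom that loses a bond. The products are open-chain dienes, the four ring carbons now in a row as C8, C1, C5, C9, with C9 as the methylene end. The benzyl member's diene carries the benzyl group on C8, the tert-butoxy member's the tert-butoxy group, each drawn trans across C8-C1.

Every barrier below is an electronic energy in the gas phase; which barrier is the lower is said only for gaps over 1.0 kcal/mol; either member's barrier starts from the reactant at its lowest located minimum; one set of geometries, from B3LYP-D3(BJ)/def2-SVP, serves both levels.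

The benzyl member comes to a barrier of 33.4 kcal/mol at B3LYP-D3(BJ)/def2-SVP, the tert-butoxy member to one of 23.4 kcal/mol; the gap is 10.0 kcal/mol, and the lower barrier is the tert-butoxy member's.

For the benzyl member the barrier at ωB97M-V/def2-TZVP is 35.7 kcal/mol, for the tert-butoxy member it is 26.5 kcal/mol: the two lie 9.2 kcal/mol apart, and the tert-butoxy member has the lower barrier.

Between B3LYP-D3(BJ)/def2-SVP and ωB97M-V/def2-TZVP the two barriers move by +2.3 kcal/mol (the benzyl member) and +3.1 kcal/mol (the tert-butoxy member); the gap between the two, counted as the tert-butoxy member's barrier less the benzyl member's, changes from -10.0 kcal/mol to -9.2 kcal/mol, by 0.8 kcal/mol.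

Among 177 counted pairs that 120 reactions of the class form, the same change of level moves a barrier by 2.3 kcal/mol in the median and a pair's gap by 0.3 kcal/mol, sizes without sign; eight of ten gaps move by 1.1 kcal/mol or less; the order that is called at B3LYP-D3(BJ)/def2-SVP, in 110 pairs, stands at ωB97M-V/def2-TZVP in 99, is turned round in none and is too close to call in 11; the count takes in this pair too.

If a further pair of this class is in question, the estimate of the gap at ωB97M-V/def2-TZVP is the gap at B3LYP-D3(BJ)/def2-SVP, to within 1.1 kcal/mol in eight cases of ten; the barriers themselves move at least twice as far: 2.3 kcal/mol in the median against 0.3 kcal/mol; how true either level is lies outside these numbers.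

This pair's own move of the gap, 0.8 kcal/mol, lies within the 1.1 kcal/mol that covers eight cases of ten; the tert-butoxy member has the lower barrier at B3LYP-D3(BJ)/def2-SVP and at ωB97M-V/def2-TZVP alike: the order holds.

How often such an estimate holds was counted on some computed cases of the class; for further cases it may hold less often.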